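I start at the reactant end of the path and read the structures. The step as drawn is `C[C@@H:3]1[CH:9]=[C:7](c2ccccn2)[CH2:2][N:6]=[N:1]1>>C/[CH:3]=[CH:9]\[C:7](c1ccccn1)=[CH2:2].[N:6]#[N:1]`. As drawn, from left to right, this step is a retro-Diels-Alder loss of dinitrogen from a 3,6-dihydropyridazine to a diene.

The reactant is a six-membered ring. I walk round it: C3, C9, C7, C2, N6, N1, and back to C3. C3 carries a methyl group and one hydrogen, and it is a stereocentre. C9 carries one hydrogen. C7 carries the pyridine ring, through a ring carbon next to the pyridine nitrogen. C2 is a methylene. N1 and N6 are joined by a double bond, and C9 and C7 by another. Good, that is the whole reactant.

On the right I find two molecules: an open chain and dinitrogen. I compare the connections. N1 and N6 leave as one molecule, so two bonds must break: C3-N1 and C2-N6. No new connection between atoms appears. The rest is a change of bond orders. C3-C9 rises to a double bond. C7-C2 rises to a double bond. C9-C7 drops to a single bond. N6-N1 rises to a triple bond. That makes six changes, and I have them all. The methyl group stays on C3 and the pyridine ring stays on C7.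

Now I write down what is open. Where on the path does the transition state lie? How high is the barrier? Do C3-N1 and C2-N6 change together, or one after the other? I leave those questions standing and follow the path.

Two conventions come now. Unless something else is named, an energy here is an electronic energy at B3LYP-D3(BJ)/def2-SVP in the gas phase, and a barrier is counted from the minimum at the reactant end of the path. By bond order is meant the Wiberg bond order in the IAO basis.

I take the two breaking bonds as my gauge. C3-N1 ties the methyl-bearing carbon to N1. C2-N6 ties the methylene to N6. Their lengths and bond orders are what I watch. 2% into the stretch of the path in which the bonds change, the electronic energy at B3LYP-D3(BJ)/def2-SVP in the gas phase stands at 3.6 kcal/mol above the minimum at the reactant end of the path; C3-N1 is 1.56 Å long (bond order 0.89), C2-N6 is 1.55 Å long (0.91).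

I note those readings and move on. Next I want the top of the climb. Where does it stand? The transition state lies at 33% of the stretch of the path in which the bonds change. How far have the bond changes come by that spot? Judged by how far the bond changes have come, the transition state is central.

Now its height. The calculation finds a barrier in electronic energy above the minimum at the reactant end of the path at B3LYP-D3(BJ)/def2-SVP in the gas phase that comes to 13.1 kcal/mol. Beside it stands a barrier in electronic energy above the minimum at the reactant end of the path at ωB97M-V/def2-TZVP//B3LYP-D3(BJ)/def2-SVP in the gas phase that comes to 16.8 kcal/mol.

I turn to the question of order. Does this path have one stage or several? The path has a single stage. Do the two breaking bonds run as a pair? Along the path C3-N1 and C2-N6 change together. How do they compare at the saddle point? C3-N1 and C2-N6 are about equally far along at the transition state.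

I go on past the top. I return to C3-N1 and C2-N6 and read them at a second spot. 73% into the stretch of the path in which the bonds change, the electronic energy at B3LYP-D3(BJ)/def2-SVP in the gas phase stands at 4.8 kcal/mol below the minimum at the reactant end of the path; C3-N1 is 2.28 Å long (bond order 0.12), C2-N6 is 2.24 Å long (0.14). At 73% of that stretch the path is not yet at its end: the energy there lies 24.6 kcal/mol above the minimum at the product end of the path. The whole step has a reaction energy in electronic energy between the minima at the two ends of the path at B3LYP-D3(BJ)/def2-SVP in the gas phase that comes to -29.4 kcal/mol. On the same geometries the more reliable ωB97M-V/def2-TZVP gives this step a reaction energy of -34.4 kcal/mol.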